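The question is this: for the step `CC(C)=[C:5]=[O:7].CC(C)[CH:8]=[C:1]=O>>CC(C)=[C:5]1[O:7][C:1](=O)[C@H:8]1C(C)C`, which bonds change, in what sequence do they change, where does the transition state lie and how high is the barrier?

The answer starts with the groups as drawn. In `CC(C)=[C:5]=[O:7]`, C5 stands between O7 and a carbon that bears two methyl groups, with a double bond on each side. In `CC(C)[CH:8]=[C:1]=O`, C1 stands between C8 and its own oxygen, and C8 bears one hydrogen and an isopropyl group. Each molecule is thus a chain of three atoms joined by two double bonds. The reacting atoms sit differently in the two chains: the central carbon and the oxygen in the first molecule, the central carbon and the terminal carbon in the second.

The drawn product is `CC(C)=[C:5]1[O:7][C:1](=O)[C@H:8]1C(C)C`. It holds a four-membered ring. Going round that ring one meets C5, O7, C1 and C8. C5 keeps its double bond to the carbon with the two methyl groups, C1 keeps its own oxygen as a carbonyl group, and C8 keeps its isopropyl group. Two bonds form: C8-C5 and C1-O7 are both new. C8-C1 drops to a single bond, and C5-O7 drops to a single bond. As drawn, from left to right, this step is a [2+2] cycloaddition of two ketenes to a 4-alkylidene beta-lactone (the diketene type).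

From these structures the forecaster reasoned that the central carbon of a ketene would be electron poor and its terminal carbon and oxygen electron rich. The forecaster argued that a nucleophilic end of one partner should attack the central carbon of the other and build up charge that the second bond would relieve. It reasoned that the isopropyl group should make C8 the most nucleophilic site and that C5 should be the most electrophilic one. The forecaster assumed that the two methyl groups would leave C5 open to attack. The forecaster expected C8-C5 to form first. O7 would then carry enolate-like charge and should swing onto C1 to close the ring. The forecaster concluded that C1-O7 would be the trailing bond and would form largely past the saddle point. The forecaster pictured a path in two stages, with carbon-carbon bond making through the transition state and a ring closure that would have no barrier of its own. The forecaster judged the transition state to be central, since the saddle point should hold C8-C5 partly formed and C1-O7 still distant. The forecaster inferred the height of the barrier from the mild warming under which ketenes should dimerize.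

Now the calculation takes over. Energies are given in electronic energy at B3LYP-D3(BJ)/def2-SVP in the gas phase, unless something else is named, and a barrier is counted from the complex of the two partners. The bond orders are of Wiberg's kind, in the IAO basis and the charges are IAO charges.

The four atoms C8, C5, C1 and O7 are the ones to follow along the path. Where does the transition state lie? The transition state lies at 40% of the stretch of the path in which the bonds change. How far apart do the atoms of the two new bonds stand at that saddle point? 40% into the stretch of the path in which the bonds change, the electronic energy at B3LYP-D3(BJ)/def2-SVP in the gas phase stands at 26.1 kcal/mol above the complex of the two partners; C8-C5 is 1.73 Å long (bond order 0.64), C1-O7 is 2.43 Å long (0.13). At the transition state, C1-O7 is less advanced than C8-C5.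

The height of this saddle point is the next matter. The calculation gives a 26.1 kcal/mol barrier in electronic energy above the complex of the two partners at B3LYP-D3(BJ)/def2-SVP in the gas phase. Beside it stands a 26.1 kcal/mol barrier in electronic energy above the complex of the two partners at ωB97M-V/def2-TZVP//B3LYP-D3(BJ)/def2-SVP in the gas phase. On this height, the blind forecast of 21.0 kcal/mol for the barrier in electronic energy above the complex of the two partners at B3LYP-D3(BJ)/def2-SVP in the gas phase came out 5.1 kcal/mol too low. For the position of the saddle point, the blind forecast that the transition state would be central does not hold: judged by how far the bond changes have come, the transition state is early.

Do the two new bonds change at once or one after the other? C8-C5 reaches half of its change at 33% of the stretch of the path in which the bonds change, and C1-O7 reaches half of its change at 66% of that stretch. The blind forecast that C8-C5 would change before C1-O7 along the path holds: along the path C8-C5 changes before C1-O7. The forecast that the path would run in two stages does not hold: the path runs in one stage.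

Past the saddle point, attention turns to C1 and O7, the pair that closes the ring. 75% into the stretch of the path in which the bonds change, the electronic energy at B3LYP-D3(BJ)/def2-SVP in the gas phase stands at 9.7 kcal/mol above the complex of the two partners; C8-C5 is 1.54 Å long (bond order 0.91), C1-O7 is 1.68 Å long (0.67). The point at 75% of that stretch is not the path's end: its energy stands 38.5 kcal/mol above the minimum at the product end of the path. The whole step has a reaction energy of -28.8 kcal/mol in electronic energy between the minima at the two ends of the path at B3LYP-D3(BJ)/def2-SVP in the gas phase.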